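`c1coc(/[CH:2]=[CH:9]/[O:4][CH2:7][CH:3]=[CH2:5])c1`

Six atoms carry every change in this rearrangement, and at the saddle point they close into a ring: C2, C9, O4, C7, C3 and C5. In the reactant `c1coc(/[CH:2]=[CH:9]/[O:4][CH2:7][CH:3]=[CH2:5])c1` they make up an open chain, the allyl group C7, C3, C5 being held through O4 to the vinyl carbons C9 and C2, with the furyl ring on C2. The product is `c1coc([C@@H:2]([CH2:5][CH:3]=[CH2:7])[CH:9]=[O:4])c1`. Reading one structure against the other gives the list of events. C2-C5 forms. O4-C7 breaks. C9-O4 rises to a double bond and becomes the aldehyde group, while C2-C9 drops to a single bond. Within the allyl part, C7-C3 rises to a double bond and C3-C5 drops to a single bond, so the allyl group ends up attached by its other terminus, and C2 becomes a stereocentre. The located saddle point has the ring of six reacting atoms in a boat shape.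

The saddle point and the minima on both sides of it were optimised at B3LYP-D3(BJ)/def2-SVP in the gas phase; each further level enters as a single point on those structures. Two questions are open. How far does the barrier of this one step differ when the level is exchanged? And how high is it at each level? The convention comes before any energy: unless something else is named, an energy here is an electronic energy at B3LYP-D3(BJ)/def2-SVP in the gas phase, and a barrier is counted from the reactant at its lowest located minimum.

The shifts are taken with the geometry's own level as the point of departure, beginning with its nearest relatives by name. For the same functional and basis set with the dispersion term left off, in electronic energy in the gas phase, the change from B3LYP-D3(BJ)/def2-SVP to B3LYP/def2-SVP//B3LYP-D3(BJ)/def2-SVP raises the barrier, counted from the reactant at its lowest located minimum, by 3.2 kcal/mol. With the other double-zeta basis set, in electronic energy in the gas phase, the change from B3LYP-D3(BJ)/def2-SVP to B3LYP-D3(BJ)/6-31G(d)//B3LYP-D3(BJ)/def2-SVP lowers the barrier, counted from the reactant at its lowest located minimum, by 2.0 kcal/mol. Next come the two levels of the second functional. In electronic energy in the gas phase, the change from B3LYP-D3(BJ)/def2-SVP to PBE0-D3(BJ)/def2-SVP//B3LYP-D3(BJ)/def2-SVP raises the barrier, counted from the reactant at its lowest located minimum, by 4.0 kcal/mol. In electronic energy in the gas phase, the change from B3LYP-D3(BJ)/def2-SVP to PBE0-D3(BJ)/def2-TZVP//B3LYP-D3(BJ)/def2-SVP raises the barrier, counted from the reactant at its lowest located minimum, by 2.2 kcal/mol. For the remaining level of the set, in electronic energy in the gas phase, the change from B3LYP-D3(BJ)/def2-SVP to ωB97X-D/def2-TZVP//B3LYP-D3(BJ)/def2-SVP raises the barrier, counted from the reactant at its lowest located minimum, by 6.4 kcal/mol.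

What is shown by these figures concerns this saddle point and these six levels only. As for the heights themselves, in the same order of levels, the barrier in electronic energy above the reactant at its lowest located minimum in the gas phase, always with the saddle point and the minima on both sides as optimised at B3LYP-D3(BJ)/def2-SVP, comes to 30.3 kcal/mol at B3LYP-D3(BJ)/def2-SVP, 33.5 kcal/mol at B3LYP/def2-SVP, 28.4 kcal/mol at B3LYP-D3(BJ)/6-31G(d), 34.3 kcal/mol at PBE0-D3(BJ)/def2-SVP, 32.5 kcal/mol at PBE0-D3(BJ)/def2-TZVP and 36.7 kcal/mol at ωB97X-D/def2-TZVP.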